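I start with what the forecaster could see. It had the two structures, the list of bonds that change, the method and the medium. It had no energy, no length, no bond order. I put myself in the same seat and read the drawing.

The reactant is `C[C:7]([O:5][C@@H:3](C(N)=O)[CH:4]=[CH2:1])=[CH2:9]`. O5 sits between C7 and C3. C7 bears a methyl group and a double bond to C9. C3 bears the amide group and is joined to C4, which is doubly bonded to C1. The product is `C[C:7](=[O:5])[CH2:9][CH2:1]/[CH:4]=[CH:3]\C(N)=O`. I go through the changes one at a time. C9-C1 forms. O5-C3 breaks. C7-O5 rises to a double bond, and that is the ketone. C3-C4 rises to a double bond, next to the amide group. C9-C7 drops to a single bond. C4-C1 drops to a single bond. The reacting atoms are C1, C4, C3, O5, C7 and C9. At the transition state they make a ring of six atoms, in a chair.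

Now the forecast. The forecaster reasoned that the methyl group on C7 feeds electron density into the growing carbonyl group, and it thought that this should bring the barrier down somewhat. The forecaster argued that the amide group on C3 steadies the cation-like and radical-like character that would develop there as the bond to oxygen loosens, but it was mistaken about the cation-like part, since an amide group joined through its carbonyl carbon withdraws electron density. It also expected the new double bond beside the amide group to add driving force. The barrier should therefore come out below that of an unsubstituted parent. For the geometry, the forecaster assumed that bond order is conserved around the ring, and from that it guessed a value for the forming carbon-carbon distance and one for the breaking carbon-oxygen distance. It expected the breaking bond to be the more advanced of the two. The forecaster judged that the bonding change would be about midway at both ends, so the transition state should be central.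

That is the forecast. Now I ask the calculation, one question at a time. Geometry goes before energy.

How wide is the gap between C9 and C1 at the saddle point? The optimised structure has C9-C1 at 2.47 Å at the transition state. On this distance, the forecast of 2.25 Å for C9-C1 was 0.22 Å too short. For scale, the finished bond is C9-C1 at 1.55 Å at the product end of the path.

How stretched is the bond to oxygen? It starts as O5-C3 at 1.43 Å at the reactant end of the path. The saddle point shows O5-C3 at 1.92 Å at the transition state. The forecast of 1.98 Å for O5-C3 was 0.06 Å too long, which counts as a hit.

Next I want the height of the climb. I fix the convention once: what follows is enthalpy at ωB97M-V/def2-TZVP on geometries from B3LYP-D3(BJ)/def2-SVP in the gas phase wherever nothing else is named, with each barrier counted from the reactant at its lowest located minimum. The calculation gives a 31.3 kcal/mol barrier in enthalpy above the reactant at its lowest located minimum at ωB97M-V/def2-TZVP//B3LYP-D3(BJ)/def2-SVP in the gas phase. Set against that number, the blind forecast of 26.0 kcal/mol for the barrier in enthalpy above the reactant at its lowest located minimum at ωB97M-V/def2-TZVP//B3LYP-D3(BJ)/def2-SVP in the gas phase was 5.3 kcal/mol too low. I also note the other side of the step, a reaction energy in enthalpy between the separate, relaxed molecules of the two sides at ωB97M-V/def2-TZVP//B3LYP-D3(BJ)/def2-SVP in the gas phase that comes to -21.6 kcal/mol.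

The remaining question is where on the path the saddle point lies. Lengths alone do not tell me that. I need bond orders, and I say what I mean by them: by bond order is meant the Wiberg bond order in the IAO basis, by charge the IAO charge, at B3LYP-D3(BJ)/def2-SVP. I take the new bond. In the calculation, C9-C1 stands at 26% of its change in bond order at the transition state. I take the old bond. There, O5-C3 stands at 53% of its change in bond order. Over the pair, on average the two forming and breaking bonds stand at 39% of their change in bond order. As to the position of the saddle point, the blind forecast that the transition state would be central does not hold: this is an early transition state.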